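`FC(F)(F)c1ccc(/[CH:9]=[S+:1]/[O-:7])cc1.C[C:8]#[C:3]Br>>C[C:8]1=[C:3](Br)[C@@H:9](c2ccc(C(F)(F)F)cc2)[S:1][O:7]1`

`CC(C)/[CH:9]=[S+:1]/[O-:7].C[C:8]#[C:3]Br>>CC(C)[C@@H:9]1[S:1][O:7][C:8](C)=[C:3]1Br`

As drawn, from left to right, either reaction is a 1,3-dipolar cycloaddition of a sulfine (a thiocarbonyl oxide) to an alkyne.

The single change between the two structures is the group on C9. The 4-(trifluoromethyl)phenyl member has a benzene ring there, bonded to C9 through one ring carbon and bearing a trifluoromethyl group in the para position; the isopropyl member has an isopropyl group, bonded to C9 through its methine carbon. The changed group therefore stands directly on a reacting atom, one that takes on a new bond. In either sulfine, C9 carries this group and one hydrogen and is doubly bonded to S1. S1 is singly bonded to O7 and is drawn with a positive formal charge, O7 with a negative one. The partner is the same alkyne in both members, with a bromine atom on C3, a methyl group on C8 and a triple bond between these two carbons. Two bonds form, C9-C3 and O7-C8, and no bond is drawn as breaking. C9-S1 drops to a single bond, and C3-C8 drops to a double bond. Each product is a neutral five-membered ring of C9, S1, O7, C8 and C3, in which sulfur and oxygen are neighbours. Its C9 is a saturated ring carbon that keeps the hydrogen and the varied group.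

The energies at both levels rest on the geometries optimised at B3LYP-D3(BJ)/def2-SVP; either member's barrier starts from the separated molecules; gaps of 1.0 kcal/mol or less are left uncalled; the kind of energy and the medium stay the same throughout: electronic energy, in the gas phase. The 4-(trifluoromethyl)phenyl member comes to a barrier of 19.6 kcal/mol at M06-2X/def2-TZVP, the isopropyl member to one of 21.0 kcal/mol; the 4-(trifluoromethyl)phenyl member's is the lower by 1.4 kcal/mol. The barriers at ωB97M-V/def2-TZVP are 17.9 kcal/mol for the 4-(trifluoromethyl)phenyl member and 20.1 kcal/mol for the isopropyl member; between the two lies a gap of 2.2 kcal/mol, the 4-(trifluoromethyl)phenyl member being the lower. With the change of level the 4-(trifluoromethyl)phenyl member's barrier moves by -1.7 kcal/mol and the isopropyl member's by -0.9 kcal/mol; taken as the isopropyl member's barrier less the 4-(trifluoromethyl)phenyl member's, the gap is +1.4 kcal/mol at M06-2X/def2-TZVP and +2.2 kcal/mol at ωB97M-V/def2-TZVP, a move of 0.8 kcal/mol. Among 566 counted pairs that 461 reactions of the class form, the median size of a barrier's move is 0.6 kcal/mol, that of a gap's move 0.2 kcal/mol; 0.5 kcal/mol or less holds for eight of ten gaps; where the gap is called at M06-2X/def2-TZVP, in 259 pairs, the order holds at ωB97M-V/def2-TZVP in 251, turns in none and is too close to call in 8; this pair is one of those counted. As for a further pair of this class, the gap at ωB97M-V/def2-TZVP is usually found within 0.5 kcal/mol of the gap at M06-2X/def2-TZVP; the barriers themselves move at least twice as far: 0.6 kcal/mol in the median against 0.2 kcal/mol; the 0.5 kcal/mol comes from the spread of the gaps' moves and holds nothing of the error of either level. This pair's gap moves by 0.8 kcal/mol, beyond the 0.5 kcal/mol that eight of ten keep; the order of the two holds, with the 4-(trifluoromethyl)phenyl member the lower at M06-2X/def2-TZVP as at ωB97M-V/def2-TZVP.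

How often such an estimate holds was counted on some computed cases of the class; for further cases it may hold less often.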